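How high is the barrier for this rhodium complex to turn its alkene into an alkyl? The drawing gives the step: `[RhH:3]<-1(<-[CH:2](=[CH2:4]1)Cn1cc(c2c1ccc(c2)OC)-c1ncccc1C#N)(<-[C-]#[O+])(<-[C-:5]#[O+])<-[P](C1CCCCC1)(C1CCCCC1)C1CCCCC1>>[Rh:3](<-[P](C1CCCCC1)(C1CCCCC1)C1CCCCC1)(<-[C-]#[O+])([C@H:2]([CH3:4])Cn1c2ccc(cc2c(-c2c(C#N)cccn2)c1)OC)<-[C-:5]#[O+]`. The step is a hydride shift from rhodium to the end carbon of a bound alkene. An arrow marks a ligand atom that lends electrons to the metal, and neighbouring carbons with arrows are held side-on as one unit. Rh3 holds H3 and the alkene C2-C4, whose carbon C2 carries a methylene group tied to the ring nitrogen of an indole. That indole bears a methoxy group on its benzene ring and, on its pyrrole ring, a pyridine with a nitrile beside the link. In the starting complex Rh3 holds tricyclohexylphosphine and two carbon monoxide ligands. As drawn, C4-H3 forms, and Rh3-H3 and Rh3-C4 break. In the end form C4 is a methyl group, and Rh3 holds C2 as a secondary alkyl with the phosphine and both carbonyl ligands still in place. The alkene starts turned across the bond from Rh3 to H3 and must line up on the way. This is a single step of the cycle, from a complex taken as already formed. One arrangement of the ligands was computed. Both energies and geometries rest on OrbMol v2, which is a neural network potential.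

A blind forecast came first; it saw the drawing, the kind of step and a note on the starting form, and no number. The forecaster took the metal as electronically full, with hydride and side-on alkene in a trigonal bipyramid, and saw insertion leaving an electron-poor alkyl with one site fewer, held at best by a weak contact from a nearby carbon-hydrogen bond. Weighing the bonds traded against that lost site, it judged the step only mildly downhill, and the crowded secondary alkyl trimmed this further, though dispersion contacts between the arm and the cyclohexyl rings might give some back. The carbon monoxide ligands, it reasoned, made the metal a poor back-donor, which left the alkene weakly held and insertion easy. Against that it set the cost of turning the alkene, which gave up part of the back-bonding, and the placing of substituted C2 beside the phosphine. It therefore settled on a typical barrier for such a step plus a modest penalty. It pictured the saddle point as early to central and strongly three-centred, with H3 still near the metal and C4-H3 still long.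

The calculation speaks first on geometry. C4-H3 passes from 1.62 Å at the saddle point to 1.09 Å in the product form. The guess for C4-H3 at the transition state, 1.72 Å, proved 0.10 Å too long. Rh3-H3 runs from 1.55 Å in the reactant form to 1.61 Å in the transition structure. On Rh3-H3 in the transition state the forecaster said 1.64 Å, which is 0.03 Å too long. Rh3-C4 comes to 2.24 Å at the saddle point, and Rh3-C2 is 2.13 Å in the transition state. The angle C2-Rh3-H3 is 76° at the transition state. In the reactant form C2-C4 is 1.39 Å, at the transition state 1.43 Å, in the product form 1.53 Å. OrbMol v2 was fitted to ωB97M-V/def2-TZVPD; a small network trained at this level on like steps corrected the electronic energies. Rh3-C5 passes from 1.92 Å in the reactant form to 1.96 Å at the saddle point and to 1.88 Å in the product form. Barriers count from the first minimum, as gas-phase electronic energy. This step carries a barrier of 13.1 kcal/mol. The barrier is that of one starting conformer. The guess for the barrier, 12.5 kcal/mol, came out 0.6 kcal/mol too low. The end lies 8.9 kcal/mol below the start. The guess for end minus start, -3.0 kcal/mol, proved 5.9 kcal/mol too high. The alkyl faces an activation barrier of 22.0 kcal/mol for the way back. Electronic energies hold no zero-point energy, and a hydrogen moves in this step.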